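The bonds to be made and broken can be read from the labelled reaction `CC(=O)OC[C@:3]1([N:7](C)C)[N:2]=[N:1]1>>CC(=O)OC[C:3][N:7](C)C.[N:2]#[N:1]`. As drawn, from left to right, this step is a loss of dinitrogen from a diazirine to a carbene.

What is the starting molecule? The diazirine `CC(=O)OC[C@:3]1([N:7](C)C)[N:2]=[N:1]1` contains a three-membered ring of one carbon atom and two nitrogen atoms. In this ring C3 is singly bonded to N2 and to N1, and N2 and N1 are doubly bonded to each other.

What sits on the ring atoms? N1 and N2 carry no substituents. C3 carries two substituents outside the ring, and it has no hydrogen. One is a dimethylamino group, attached through N7, which bears two methyl groups. The other is a methylene carbon, which is bonded to the single-bonded oxygen of an acetate ester.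

Which bonds change as drawn? C3-N2 breaks and C3-N1 breaks, so two bonds break in this step, both of them at C3, and the ring opens. N2-N1 rises to a triple bond. No bond forms between atoms that were unbonded in the diazirine. C3-N7 is drawn as a single bond on both sides of the arrow.

What comes out? Two molecules do: dinitrogen `[N:2]#[N:1]`, in which N1 and N2 are bonded to each other alone, and the carbene `CC(=O)OC[C:3][N:7](C)C`, in which C3 bears N7 and the methylene carbon and has no third substituent.

The geometries come from B3LYP-D3(BJ)/def2-SVP; the barriers, electronic energies in the gas phase, count from the reactant at its lowest located minimum. From B3LYP/def2-SVP to B3LYP-D3(BJ)/def2-SVP this step's barrier goes from 14.7 kcal/mol to 15.3 kcal/mol: by +0.6 kcal/mol. Its class, 53 steps computed alike, has a median of -0.3 kcal/mol for that change, with eight of ten from -0.9 kcal/mol to +0.6 kcal/mol: this step lies at the upper edge of that span. The class's median move, -0.3 kcal/mol, is small: what counts on a next step of this class computed alike is the allowance: the barrier at B3LYP/def2-SVP with the median added came within 0.9 kcal/mol of the barrier at B3LYP-D3(BJ)/def2-SVP in eight of ten or more of these steps. For this step the sum is 14.4 kcal/mol and the barrier at B3LYP-D3(BJ)/def2-SVP 15.3 kcal/mol: 0.9 kcal/mol apart, within the allowance; with nothing added the two barriers lie 0.6 kcal/mol apart; this step is itself among the 53 steps counted.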